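`COC(=O)[N:9]=[N+:8]=[N-:7].CNC(=O)[CH:5]=[CH2:3]`

Start with the groups on the drawn atoms. The ester group sits directly on N9, one end of the three-nitrogen chain N9, N8, N7, and N7 at the other end carries no group. The amide group sits on C5, one end of the double bond, and C3 at the other end is a bare methylene. The reaction as drawn is `COC(=O)[N:9]=[N+:8]=[N-:7].CNC(=O)[CH:5]=[CH2:3]>>CNC(=O)[C@@H:5]1[N:7]=[N:8][N:9](C(=O)OC)[CH2:3]1`. Partner A is `COC(=O)[N:9]=[N+:8]=[N-:7]`, which bears N7, N8 and N9, and partner B is `[CH2:3]=[CH:5]C(=O)NC`, which bears C3 and C5.

As drawn, from left to right, this step is a 1,3-dipolar cycloaddition of an azide to an alkene.

Which bonds have to change? Two bonds form, N9-C3 and N7-C5, and they close a ring of five atoms: N7, N8, N9, C3 and C5. C3-C5 drops to a single bond, and N9-N8 drops to a single bond. In the product the ester group stands on the ring nitrogen N9 and the amide group on the ring carbon C5. For the measures used from here on, charges are IAO charges and bond orders are Wiberg bond orders in the IAO basis, at B3LYP-D3(BJ)/def2-SVP.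

What should the barrier look like from the structures alone? The forecaster reasoned that the ester group would pull density out of the azide. It expected the amide group to pull density out of the alkene as well. Neither frontier-orbital pairing should then be strongly favoured, so the forecaster expected a barrier above that of an azide with an electron-rich alkene. The forecaster assumed that organising two partners into one ring-forming arrangement would add an entropic cost.

Which forming bond should stand out? The forecaster expected N9-C3 to be the shorter bond and the one further along at the transition state. The forecaster reasoned that the bare methylene C3 would be open and would carry the larger orbital lobe of the alkene. C5 should be able to hold partial radical or anionic character, with the carbonyl group helping. The forecaster judged that the substituent on N9 would change nothing in this.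

How long are the forming bonds at the saddle point? The optimised structure has N9-C3 at 2.09 Å and N7-C5 at 2.24 Å at the transition state. The same two bonds appear as N9-C3 at 1.47 Å at the product end of the path and N7-C5 at 1.48 Å. Concerning N9-C3, the blind forecast of 2.15 Å for N9-C3 at the transition state is 0.06 Å longer than the calculated value and counts as a hit. The forecast of 2.40 Å for N7-C5 is 0.16 Å longer than the calculated value.

How far has each bond come? The calculation has N9-C3 with a bond order of 0.34 and N7-C5 with a bond order of 0.31. Among the bonds already in place, it has C3-C5 with a bond order of 1.53 and N9-N8 with a bond order of 1.36. N9-C3 stands at 36% of its change in bond order, and N7-C5 stands at 32% of its change in bond order. The blind forecast that N9-C3 would be further along than N7-C5 at the transition state does not hold: at the transition state, N9-C3 and N7-C5 are about equally far along. The transition state is early, and along the path the bonds change in one stage.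

What motion carries the structure across the saddle point? The structure has a single imaginary frequency of 349i cm-1. Of the stretching of the two forming bonds in the imaginary mode, N9-C3 makes up 40%, and of the stretching of the two forming bonds in the imaginary mode, N7-C5 makes up 60%.

Which partner gives electrons? Partner B has given up 0.05 e of charge at the transition state, and partner A has taken up 0.05 e of charge at the transition state.

Now for the energies: unless something else is named, barriers are counted from the complex of the two partners and given in free energy (harmonic, 1 atm), in the gas phase, at ωB97M-V/def2-TZVP//B3LYP-D3(BJ)/def2-SVP. What does it cost to bend each partner into its shape at the saddle point? In the calculation, the electronic distortion energy of partner A at B3LYP-D3(BJ)/def2-SVP in the gas phase, 20.6 kcal/mol, is larger than that of partner B, 5.1 kcal/mol. The two bent partners then meet with an electronic interaction energy of -15.2 kcal/mol between the two distorted partners at the transition state at B3LYP-D3(BJ)/def2-SVP in the gas phase.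

How high is the barrier? The climb comes out as a barrier of 26.5 kcal/mol above the complex of the two partners, in free energy (harmonic, 1 atm) at ωB97M-V/def2-TZVP//B3LYP-D3(BJ)/def2-SVP in the gas phase. On the height, the blind forecast of 28.0 kcal/mol for the barrier in free energy (harmonic, 1 atm) above the complex of the two partners at ωB97M-V/def2-TZVP//B3LYP-D3(BJ)/def2-SVP in the gas phase lies 1.5 kcal/mol over the calculated value and counts as a hit.

Where does the step end? Beyond the saddle point lies a -18.6 kcal/mol reaction energy between the minima at the two ends of the path, in free energy (harmonic, 1 atm) at ωB97M-V/def2-TZVP//B3LYP-D3(BJ)/def2-SVP in the gas phase.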